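The forecaster had the drawn structures in front of it, the bonds that change, the level, the medium and the question asked. It had no number from the calculation: no barrier, no length and no charge.

As drawn, from left to right, this step is a [2+2] cycloaddition of two ketenes to a 4-alkylidene beta-lactone (the diketene type).

Partner A is `C[C:1](Cl)=[C:5]=O`, which bears C1 and C5, and partner B is `CC(C)C=[C:2]=[O:4]`, which bears C2 and O4.

Anyone can read the connections off the drawing. C1 carries a methyl group and a chlorine, and C5 is the carbonyl carbon joined to it. C2 is the central carbon of the other ketene, double-bonded to O4 on one side and, on the other, to the carbon that bears the isopropyl group. Two bonds form, C1-C2 and C5-O4. The drawn product has a four-membered ring that holds one oxygen, with a carbonyl group on the ring and an exocyclic carbon-carbon double bond.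

From these structures the forecaster reasoned that a thermal addition across a cumulene should be lopsided. It reasoned that C1 would act as the nucleophilic end and would reach for the electrophilic C2 first. The forecaster expected O4 to swing in to C5 only later. The forecaster thought that the chlorine would take some electron density from C1 and that the methyl group would give some back. In the forecaster's view the lone pairs of the chlorine should also ease the positive character at C5. It judged that the alkyl group of partner B should leave C2 a good electrophile. C1-C2 was therefore expected to lead at the transition state, with C5-O4 trailing at a clearly greater distance.

On the energy, the forecaster argued that ketene dimerization should be thermally accessible. The forecaster thought that the loss of cumulene conjugation would cost energy and that the two groups on C1 would add to that cost. It guessed a figure for the barrier above the complex of the two partners. It reasoned that one bond would be largely made while the other would have barely begun. The forecaster concluded that the transition state should be central.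

Now the computed structures. The saddle point has a single imaginary frequency of 334i cm-1, and the path has a single stage. How far apart are the atoms that must bond there? Of the two new contacts, the carbon-carbon one has a C1-C2 distance of 1.78 Å at the transition state. The forecast of 1.98 Å for C1-C2 is 0.20 Å longer than the calculated value. The carbon-oxygen contact has a C5-O4 distance of 2.58 Å. The forecast of 2.45 Å for C5-O4 is 0.13 Å shorter than the calculated value and counts as a hit. For comparison, the product end has a C1-C2 distance of 1.51 Å at the product end of the path and a C5-O4 distance of 1.39 Å.

Energy is the next question, and energies are given in electronic energy at M06-2X/def2-TZVP//B3LYP-D3(BJ)/def2-SVP in the gas phase, unless something else is named, and a barrier is counted from the complex of the two partners. How high is the climb? One figure for it is a 14.8 kcal/mol barrier in electronic energy above the separated molecules at B3LYP-D3(BJ)/def2-SVP in the gas phase. The main figure for this step is a 22.3 kcal/mol barrier in electronic energy above the complex of the two partners at M06-2X/def2-TZVP//B3LYP-D3(BJ)/def2-SVP in the gas phase. The blind forecast of 23.0 kcal/mol for the barrier in electronic energy above the complex of the two partners at M06-2X/def2-TZVP//B3LYP-D3(BJ)/def2-SVP in the gas phase lies 0.7 kcal/mol over the calculated value and counts as a hit. Across the whole step the calculation has a -30.1 kcal/mol reaction energy in electronic energy between the minima at the two ends of the path at M06-2X/def2-TZVP//B3LYP-D3(BJ)/def2-SVP in the gas phase.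

What does it take to bring the two ketenes into their saddle-point shapes? The electronic distortion energy of partner B at B3LYP-D3(BJ)/def2-SVP in the gas phase, 22.7 kcal/mol, is larger than that of partner A, 11.6 kcal/mol. Set against this stands an electronic interaction energy of -19.6 kcal/mol between the two distorted partners at the transition state at B3LYP-D3(BJ)/def2-SVP in the gas phase. For the frontier orbitals of the two ketenes, the gap from the HOMO of partner B to the LUMO of partner A at B3LYP-D3(BJ)/def2-SVP, 4.3 eV, is smaller than the gap from the HOMO of partner A to the LUMO of partner B at B3LYP-D3(BJ)/def2-SVP, 5.3 eV.

Where does the electron density go? Charges and bond orders answer that, and bond orders are Wiberg bond orders in the IAO basis and charges are IAO charges, at B3LYP-D3(BJ)/def2-SVP. Partner A has given up 0.38 e of charge at the transition state, and partner B has taken up 0.38 e of charge at the transition state. Atom by atom, C1 goes from a charge of -0.20 e on C1 at the reactant end of the path to a charge of -0.06 e on C1 at the transition state. O4 goes from a charge of -0.30 e on O4 at the reactant end of the path to a charge of -0.51 e on O4 at the transition state.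

How far has each bond come? The two new links stand at a bond order of 0.56 for C1-C2 and a bond order of 0.10 for C5-O4. The two bonds that were double in the ketenes come in at a bond order of 1.23 for C1-C5 and a bond order of 1.54 for C2-O4. Counted as progress, C1-C2 has made 57% of its change in bond order, and C5-O4 has made 10% of its change in bond order. The two forming bonds have made 33% of their change in bond order on average. The motion across the saddle point gives a second view: of the stretching of the two forming bonds in the imaginary mode, C1-C2 makes up 78%. For the timing, the calculation has a synchronicity of 0.29 at the transition state, and along the path C5-O4 lags behind C1-C2. The blind forecast that the transition state would be central does not hold: this is an early transition state.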